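Bonds to track in `CO[C:4]1=[CH:1][C@@H:6](OC)[C:7]1=O>>CO[C:4](/[CH:1]=[CH:6]/OC)=[C:7]=O`: C7-C6 breaks, C7-C4 rises to a double bond, C1-C6 rises to a double bond, and C4-C1 drops to a single bond. The reactant as drawn holds a four-membered ring with a carbonyl group and two methoxy groups; the product as drawn has no ring. Tracing the atoms: C4 and C6 each carry a methoxy group on both sides of the arrow, C7 carries the carbonyl oxygen, and C1 carries a hydrogen. In the product C7 is doubly bonded to C4 and to its oxygen, while C1 and C6 are joined by the double bond.

As drawn, from left to right, this step is an electrocyclic ring opening of a cyclobutenone to a vinylketene.

Note to self: one saddle point can carry several barrier numbers, all correct, so keep track of what each one is counted in. How high is the saddle point above the reactant? How far does that number move when the energy is recomputed on the same geometries at other levels? How far with a continuum solvent? And where does the path end relative to its start?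

Convention for everything below: barriers are counted from the reactant at its lowest located minimum; unless something else is named they are given in electronic energy, in the gas phase, at ωB97M-V/def2-TZVP//B3LYP-D3(BJ)/def2-SVP. The calculation gives the step a barrier of 30.3 kcal/mol in electronic energy above the reactant at its lowest located minimum at ωB97M-V/def2-TZVP//B3LYP-D3(BJ)/def2-SVP in the gas phase.

Now the same geometries at other levels. With the saddle point and the minima on both sides kept as optimised at B3LYP-D3(BJ)/def2-SVP, the barrier in electronic energy above the reactant at its lowest located minimum in the gas phase comes to 25.3 kcal/mol at B3LYP-D3(BJ)/def2-SVP, 25.8 kcal/mol at B3LYP/6-31G(d), 29.5 kcal/mol at M06-2X/def2-TZVP, 30.3 kcal/mol at ωB97X-D/6-311+G(d,p) and 30.3 kcal/mol at ωB97M-V/def2-TZVP. Each of these also reads as a shift from the geometry's own level. Taking them in turn, set against B3LYP-D3(BJ)/def2-SVP, B3LYP/6-31G(d)//B3LYP-D3(BJ)/def2-SVP moves the barrier, counted from the reactant at its lowest located minimum, by 0.5 kcal/mol, which counts as about the same, both in electronic energy in the gas phase. Next, set against B3LYP-D3(BJ)/def2-SVP, M06-2X/def2-TZVP//B3LYP-D3(BJ)/def2-SVP raises the barrier, counted from the reactant at its lowest located minimum, by 4.2 kcal/mol, both in electronic energy in the gas phase. And then, set against B3LYP-D3(BJ)/def2-SVP, ωB97X-D/6-311+G(d,p)//B3LYP-D3(BJ)/def2-SVP raises the barrier, counted from the reactant at its lowest located minimum, by 5.0 kcal/mol, both in electronic energy in the gas phase.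

Solvent models come in at the end. Take one solvent under both continuum models: going from the gas phase to a conductor-like polarizable continuum model of acetonitrile at B3LYP-D3(BJ)/def2-SVP, in electronic energy, moves the barrier, counted from the reactant at its lowest located minimum, by 0.0 kcal/mol, which counts as about the same, and going from the gas phase to the SMD (solvation model based on density) continuum model of acetonitrile at B3LYP-D3(BJ)/def2-SVP, in electronic energy, moves the barrier, counted from the reactant at its lowest located minimum, by 0.3 kcal/mol, which counts as about the same. Then the other solvent under both: going from the gas phase to a conductor-like polarizable continuum model of toluene at B3LYP-D3(BJ)/def2-SVP, in electronic energy, moves the barrier, counted from the reactant at its lowest located minimum, by 0.0 kcal/mol, which counts as about the same, and going from the gas phase to the SMD (solvation model based on density) continuum model of toluene at B3LYP-D3(BJ)/def2-SVP, in electronic energy, moves the barrier, counted from the reactant at its lowest located minimum, by 0.5 kcal/mol, which counts as about the same.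

That leaves the other end of the path. The step shows a reaction energy in electronic energy between the minima at the two ends of the path at B3LYP-D3(BJ)/def2-SVP in the gas phase that comes to 7.5 kcal/mol. It also shows a reaction energy in electronic energy between the minima at the two ends of the path at ωB97M-V/def2-TZVP//B3LYP-D3(BJ)/def2-SVP in the gas phase that comes to 10.4 kcal/mol.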